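What sits on the reacting atoms? The alkyne `COC(C[C:2]#[CH:9])OC` has its triple bond between C2 and C9: C9 is the terminal carbon and bears one hydrogen, and C2 bears a methylene group whose other neighbour is a carbon with two methoxy groups. The borane `C1CO[BH:3]O1` carries H3 on B3, and the two other bonds of B3 go to the oxygens of a five-membered ring closed by two methylene groups.

What is the step as drawn? Drawn in full, the step is `COC(C[C:2]#[CH:9])OC.C1CO[BH:3]O1>>COC(C[C:2](=[CH2:9])[B:3]1OCCO1)OC`.

As drawn, from left to right, this step is a hydroboration of an alkyne by a free monomeric borane, boron and hydrogen adding to one side over four centres.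

Which bonds change? C2-B3 forms, C9-H3 forms, and B3-H3 breaks. Boron thus ends on the inner alkyne carbon, and H3 ends on the terminal one.

What is new in the product? In `[CH2:9]=[C:2](CC(OC)OC)[B:3]1OCCO1`, C2 and C9 are joined by a double bond, C2 now bears B3, and C9 bears the former H3 beside its own hydrogen, as a methylene end.

Barriers from the separated molecules, in electronic energy, in the gas phase, on geometries optimised at B3LYP-D3(BJ)/def2-SVP.

From B3LYP-D3(BJ)/def2-SVP to B3LYP-D3(BJ)/def2-TZVP this step's barrier goes from 29.2 kcal/mol to 35.6 kcal/mol: by +6.4 kcal/mol.

The moves of 126 steps computed alike in its class have the median +4.9 kcal/mol; eight of ten of those steps lie between +3.5 kcal/mol and +6.2 kcal/mol: this step lies over the upper end of that span.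

The B3LYP-D3(BJ)/def2-TZVP barrier of a next step computed alike is estimated from its B3LYP-D3(BJ)/def2-SVP barrier by adding the class's median, and 1.4 kcal/mol is the allowance: in the class itself that held for eight of ten or more of the steps.

On this step itself the barrier at B3LYP-D3(BJ)/def2-SVP lies 6.4 kcal/mol from the one at B3LYP-D3(BJ)/def2-TZVP; the median added brings it to 34.1 kcal/mol, 1.5 kcal/mol away: outside the allowance.

The 126 steps counted do not include this step.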